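The forecaster thought at the outset of the two ends of one conjugated chain, a methyl group at one end and a carbonyl oxygen at the other. The reaction as drawn is `C[C:4]([CH3:3])=[C:8](C)[C:5](c1cccnc1)=[O:9]>>C[C:4](=[CH2:3])/[C:8](C)=[C:5](/c1cccnc1)[OH:9]`. On the left, the methyl carbon C3 is bonded to C4, and C4 carries a second methyl group and is double-bonded to C8. C8 carries a third methyl group and is bonded to the carbonyl carbon C5, which bears O9 and a pyridine ring. C3 and O9 therefore stand at the two ends of a chain, and the atoms between them are C4, C8 and C5. On the right, the former H3 sits on O9. Reading the two sides against each other, H3-C3 breaks and H3-O9 forms. C3-C4 rises to a double bond, and so does C8-C5. C4-C8 drops to a single bond, and so does C5-O9. The step drawn here, read from left to right, is a [1,5] sigmatropic shift of hydrogen from a methyl group, cis to the carbonyl group, to the oxygen of an enone or enal, giving a dienol.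

The forecaster reasoned that the step would be thermally costly, because a strong bond at a saturated methyl carbon would have to break while the carbonyl group gave up its strong double bond. The hydrogen would also have to travel a fairly long distance between the two ends of the chain. These costs should appear together in the barrier. The forecaster expected the dienol to be less stable than the ketone, and it reasoned that the step would be uphill, so the transition state should resemble the product. At that point H3-C3 should be well stretched, and H3-O9 should be close to formed, which would make the transition state late.

The calculation now takes over from the structures. The setting, unless another is named: free energy (harmonic, 1 M), ωB97M-V/def2-TZVP//B3LYP-D3(BJ)/def2-SVP, the gas phase, with a barrier measured from the reactant at its lowest located minimum. The whole step carries a reaction energy of 12.5 kcal/mol at ωB97M-V/def2-TZVP//B3LYP-D3(BJ)/def2-SVP in the gas phase, in free energy (harmonic, 1 M), between the reactant and the product, each at its lowest located minimum. How high is the climb to the saddle point? For that climb, one set of structures, the saddle point and the minima on both sides as optimised at B3LYP-D3(BJ)/def2-SVP, gives a barrier in free energy (harmonic, 1 M) above the reactant at its lowest located minimum in the gas phase of 27.3 kcal/mol at B3LYP-D3(BJ)/def2-SVP, 30.5 kcal/mol at B3LYP/6-31G(d), 31.0 kcal/mol at B3LYP-D3(BJ)/6-31G(d), 30.4 kcal/mol at M06-2X/def2-TZVP and 31.2 kcal/mol at ωB97M-V/def2-TZVP. The blind forecast of 37.0 kcal/mol for the barrier in free energy (harmonic, 1 M) above the reactant at its lowest located minimum at ωB97M-V/def2-TZVP//B3LYP-D3(BJ)/def2-SVP in the gas phase came out 5.8 kcal/mol too high.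

What moves at the saddle point? The path runs in one stage, and the structure at its top has a single imaginary frequency of 1745i cm-1. H3-O9 makes up 55% of the stretching of the two forming and breaking bonds in the imaginary mode, and H3-C3 makes up 45% of the stretching of the two forming and breaking bonds in the imaginary mode.

How long are the two bonds to H3? The breaking bond shows H3-C3 at 1.10 Å at the reactant end of the path and H3-C3 at 1.37 Å at the transition state. The forecast of 1.38 Å for H3-C3 came out 0.01 Å too long, which counts as a hit. The forming bond shows H3-O9 at 0.97 Å at the product end of the path and H3-O9 at 1.25 Å at the transition state. The forecast of 1.22 Å for H3-O9 came out 0.03 Å too short, which counts as a hit.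

The electrons come next. Charges are IAO charges and bond orders are Wiberg bond orders in the IAO basis, at B3LYP-D3(BJ)/def2-SVP. The migrating hydrogen shows a charge of 0.14 e on H3 at the reactant end of the path and a charge of 0.27 e on H3 at the transition state. The carbon that it leaves shows a charge of -0.39 e on C3 at the reactant end of the path and a charge of -0.46 e on C3 at the transition state. The oxygen that receives it shows a charge of -0.41 e on O9 at the reactant end of the path and a charge of -0.44 e on O9 at the transition state.

How far has each bond come? The hydrogen in transit carries a bond order of 0.41 for H3-O9 and a bond order of 0.44 for H3-C3. The carbon chain has a bond order of 1.36 for C3-C4, a bond order of 1.34 for C8-C5 and a bond order of 1.35 for C4-C8. The carbonyl group has a bond order of 1.38 for C5-O9. H3-O9 stands at 51% of its change in bond order, and H3-C3 stands at 55% of its change in bond order. At the transition state, H3-C3 and H3-O9 are about equally far along, with a synchronicity of 0.96 at the transition state. Taking the two bonds to the migrating hydrogen as one measure, on average the two forming and breaking bonds stand at 53% of their change in bond order at the transition state. As for the place of the saddle point along the path, the blind forecast that the transition state would be late does not hold: the saddle point is central.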